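Notes to self on `C=[CH:4][CH2:8][CH:3](C)[NH2:1]>>C[CH:3]=[CH2:8].C=[CH:4][NH2:1]`. What the forecaster could see: the drawn structures of `C=CCC(C)N`, `C=CC` and `C=CN`, the list of bonds that change, the method and the medium. What it could not see: any number from the calculation.

Reading the drawing myself. In the reactant N1 is bonded to C3, which also bears a methyl group. C3 is bonded to C8, and C8 to C4, the inner carbon of the terminal double bond. Between reactant and products N1-C4 forms, C8-C4 breaks, C3-N1 breaks, and C3-C8 rises to a double bond. The four reacting atoms N1, C3, C8 and C4 make a four-membered ring at the saddle point. Two molecules stand on the product side.

Now the forecast. The forecaster reasoned that a four-membered ring of changing bonds would not let all the orbitals overlap well at once, so the barrier should be high. It thought the methyl group on C3 would help by stabilising positive character there as the bond to nitrogen stretches. It reasoned that the lone pair on N1 could let nitrogen act as a migrating nucleophile toward C4. The forecaster saw no other polarising group, so it expected a barrier above those of common pericyclic steps. On geometry, the forecaster expected both breaking bonds to be stretched but not severed. It guessed that C8-C4 would be the longer of the two, because it pictured that bond cleaving before the new bond to nitrogen was well formed. The forecaster judged that bond making and bond breaking would be in balance, so it expected a central transition state.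

Then the calculation, geometry before energies. The saddle point has N1-C4 at 1.52 Å and C8-C4 at 1.72 Å and C3-N1 at 1.92 Å at the transition state. A convention for what comes next: by bond order is meant the Wiberg bond order in the IAO basis, by charge the IAO charge, at B3LYP-D3(BJ)/def2-SVP on the data set's geometries. For the bonds of the ring the calculation gives an N1-C4 bond order of 0.88 at the transition state, a C8-C4 bond order of 0.73 and a C3-N1 bond order of 0.51. For the remaining ring bond it gives a C3-C8 bond order of 1.14. On the two breaking bonds: the bond order of C3-N1 at the transition state, 0.51, is smaller than that of C8-C4, 0.73. On how far each has come: N1-C4 has made 76% of its change in bond order at the transition state, C3-N1 has made 49% of its change in bond order, and C8-C4 has made 29% of its change in bond order. The guess that C8-C4 would be the longer breaking bond, cleaving before the new bond to nitrogen was well formed, does not hold. As an average, the three forming and breaking bonds have made 51% of their change in bond order on average. The charges show N1 with a charge of -0.38 e and C8 with a charge of -0.33 e. The other two ring atoms are C3 with a charge of -0.02 e and C4 with a charge of 0.01 e.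

For the energies, the convention: energies are given in electronic energy at B3LYP-D3/TZVP in the gas phase, unless something else is named, and a barrier is counted from the reactant as the data set optimised it on its own. The RGD1 data set gives the energies, at B3LYP-D3/TZVP; ours, on the set's geometries, are the bond orders and charges, at B3LYP-D3(BJ)/def2-SVP; the set assigned the saddle point to this reaction with a trained classifier, and it reports no path followed from it at a DFT level. The calculation gives a barrier of 79.7 kcal/mol in electronic energy at B3LYP-D3/TZVP in the gas phase (above the reactant as the data set optimised it on its own). Across the two sides it gives a 17.3 kcal/mol reaction energy in electronic energy at B3LYP-D3/TZVP in the gas phase (between the molecules of the two sides, each as the data set optimised it on its own). For the back reaction it gives a 62.4 kcal/mol reverse barrier in electronic energy at B3LYP-D3/TZVP in the gas phase (above the separate products, each as the data set optimised it on its own).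

The verdicts, item by item. On the barrier: the blind forecast of 68.0 kcal/mol for the barrier in electronic energy at B3LYP-D3/TZVP in the gas phase (above the reactant as the data set optimised it on its own) was 11.7 kcal/mol too low. On the carbon-carbon bond that breaks: the blind forecast of 2.20 Å for C8-C4 at the transition state was 0.48 Å too long. On the carbon-nitrogen bond that breaks: the forecast of 2.05 Å for C3-N1 was 0.13 Å too long, which counts as a hit. On the position of the saddle point: the blind forecast that the transition state would be central holds: the transition state is central.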